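In the reaction `[CH:2]#[N+:5][S-:4].CO[C:9]1=[CH:1]CCCC1=O>>CO[C@:9]12C(=O)CCC[C@H:1]1[S:4][N:5]=[CH:2]2`, a methoxy group sits on C9 of the alkene and the carbonyl carbon of a ketone stands next to C9, while C1, the other alkene carbon, bears one hydrogen and a ring methylene. As drawn, from left to right, this step is a 1,3-dipolar cycloaddition of a nitrile sulfide to an alkene. The nitrile sulfide `[CH:2]#[N+:5][S-:4]` is a chain of three heavy atoms: C2 bears one hydrogen and is triply bonded to N5, and N5 is singly bonded to S4. N5 carries a formal positive charge and S4 a formal negative charge. The alkene `CO[C:9]1=[CH:1]CCCC1=O` is a cyclohexenone, a six-membered ring that holds the ketone carbonyl, the two alkene carbons and three methylene groups. Two bonds form in this step. C2-C9 joins the carbon end of the nitrile sulfide to the alkene carbon that bears the methoxy group, and S4-C1 joins the sulfur end to the alkene carbon that bears the hydrogen. C9-C1 drops to a single bond. C2-N5, a triple bond in the nitrile sulfide, is a double bond in the product. New in the product is a five-membered ring of C9, C1, S4, N5 and C2, fused to the six-membered ring along C9-C1. C9 now bears the methoxy group, the carbonyl carbon, C1 and C2; C1 bears its hydrogen, a ring methylene, C9 and S4. The two formal charges of the nitrile sulfide are gone in the product. C9 and C1 are stereocentres as drawn. Geometries from B3LYP-D3(BJ)/def2-SVP; on them electronic energies in the gas phase, barriers from the separated molecules. Between B3LYP-D3(BJ)/def2-SVP and B3LYP-D3(BJ)/def2-TZVP this step's barrier moves by +2.4 kcal/mol: from 5.0 kcal/mol to 7.4 kcal/mol. In its class, 462 steps computed alike, the same change comes to +3.0 kcal/mol in the median and to between +2.2 kcal/mol and +4.2 kcal/mol in eight of ten: this step lies inside that span. The barrier at B3LYP-D3(BJ)/def2-SVP with the class's median added came within 1.2 kcal/mol of the barrier at B3LYP-D3(BJ)/def2-TZVP in eight of ten or more of these steps: allow for as much on a next step of the class. For this step too the sum came within the allowance: 8.0 kcal/mol, 0.6 kcal/mol from its barrier at B3LYP-D3(BJ)/def2-TZVP; taken as it is, the barrier at B3LYP-D3(BJ)/def2-SVP misses that at B3LYP-D3(BJ)/def2-TZVP by 2.4 kcal/mol; this step is one of the 462 steps counted.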